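`CC(C)/[CH:2]=[S+:9]/[O-:8].C/[CH:6]=[CH:5]\c1ccco1>>CC(C)[C@@H:2]1[S:9][O:8][C@H:5](c2ccco2)[C@@H:6]1C`

`CC(C)/[CH:2]=[S+:9]/[O-:8].C/[CH:6]=[CH:5]\C(F)(F)F>>CC(C)[C@H:2]1[S:9][O:8][C@@H:5](C(F)(F)F)[C@H:6]1C`

The two reactions drawn here belong to one class: read from left to right, each is a 1,3-dipolar cycloaddition of a sulfine (a thiocarbonyl oxide) to an alkene.

The 2-furyl member and the trifluoromethyl member start from the same sulfine: C2 carries an isopropyl group and a hydrogen and is double-bonded to S9, and S9, with a formal positive charge, carries O8, with a formal negative charge. The two alkenes share one end as well: C6 bears a methyl group and a hydrogen and is double-bonded to C5, which also bears a hydrogen. In both members two bonds form. C2-C6 forms between the carbon end of the sulfine and the methyl-bearing alkene carbon, and O8-C5 forms between the oxygen end of the sulfine and the other alkene carbon. No bond breaks as drawn: C2-S9 drops to a single bond, and C6-C5 drops to a single bond. The one group that is changed sits on C5, an atom that forms one of the new bonds. In the 2-furyl member it is a furan ring joined through the carbon next to its ring oxygen; in the trifluoromethyl member it is a carbon bearing three fluorine atoms. Each product is a saturated ring of five atoms, running C2, S9, O8, C5, C6, with the isopropyl group on C2, the methyl group on C6 and the changed group on C5. The drawn products carry no formal charges, and C2, C5 and C6 are stereocentres.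

Two barriers that lie 1.0 kcal/mol or less apart count as too close to call; all barriers here are electronic energies in the gas phase; a barrier means, for both members, the height above the separated molecules; each structure is the one optimised at B3LYP-D3(BJ)/def2-SVP, whatever the level of its energy.

The 2-furyl member comes to a barrier of 9.1 kcal/mol at B3LYP-D3(BJ)/def2-SVP, the trifluoromethyl member to one of 8.9 kcal/mol; the gap, 0.2 kcal/mol, is too close to call.

At B3LYP-D3(BJ)/def2-TZVP the calculation gives 17.3 kcal/mol for the 2-furyl member and 19.7 kcal/mol for the trifluoromethyl member: the two lie 2.4 kcal/mol apart, and the 2-furyl member has the lower barrier.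

Going from B3LYP-D3(BJ)/def2-SVP to B3LYP-D3(BJ)/def2-TZVP, the barrier of the 2-furyl member moves by +8.2 kcal/mol, that of the trifluoromethyl member by +10.8 kcal/mol; taken as the trifluoromethyl member's barrier less the 2-furyl member's, the gap is -0.2 kcal/mol at B3LYP-D3(BJ)/def2-SVP and +2.4 kcal/mol at B3LYP-D3(BJ)/def2-TZVP, a move of 2.6 kcal/mol.

With 436 pairs of 356 reactions of this class counted, barriers move by 9.1 kcal/mol in the median, gaps by 0.9 kcal/mol, each taken without its sign; in eight of ten pairs the gap moves by 1.5 kcal/mol at most; 297 of the pairs have a gap that is called at B3LYP-D3(BJ)/def2-SVP: at B3LYP-D3(BJ)/def2-TZVP the order is kept in 243 of these, turned round in none and too close to call in 54; this pair is one of those counted.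

Where a further pair of the class comes in, the gap at B3LYP-D3(BJ)/def2-SVP carries over to B3LYP-D3(BJ)/def2-TZVP as it is, within 1.5 kcal/mol in eight cases of ten; the barriers themselves move at least twice as far: 9.1 kcal/mol in the median against 0.9 kcal/mol; how true either level is lies outside these numbers.

With 2.6 kcal/mol, the move of this pair's gap lies beyond the allowance of 1.5 kcal/mol; the order of the two is too close to call at B3LYP-D3(BJ)/def2-SVP and called at B3LYP-D3(BJ)/def2-TZVP, with the 2-furyl member the lower.

How often such an estimate holds was counted on some computed cases of the class; for further cases it may hold less often.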